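In `Cc1ccc(/[CH:6]=[CH:9]/[CH2:3][N:1]=[N+:5]=[N-:8])cc1>>Cc1ccc([C@H:6]([CH:9]=[CH2:3])[N:8]=[N+:5]=[N-:1])cc1` we have one bond to make, N8-C6, and one bond to break, N1-C3. Let us read the drawing slowly. On the left the azide chain is attached to C3, a methylene carbon, through N1. Its terminal atom is N8, which carries the negative formal charge, and N5 in the middle carries the positive one. C6 is the carbon that bears the ring with the methyl group, and C9 links C6 to C3. On the right N8 stands on C6, and N1 is the terminal atom of the chain, with the negative formal charge. Along the carbon chain, C3-C9 rises to a double bond and C9-C6 drops to a single bond. The ring and its methyl group are drawn alike on both sides.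

The step drawn here, read from left to right, is a [3,3]-sigmatropic shift of an allylic azide (Winstein rearrangement).

Three things stay open for us. How high is the saddle point that separates these two ends? When we say "the barrier", which number do we mean, and how far does that number move if we keep the structures and change the method for the energy? And where does the step leave us, measured from where it began?

We need a convention before any number goes on the board: the level is ωB97M-V/def2-TZVP//B3LYP-D3(BJ)/def2-SVP in the gas phase and the energies are given in electronic energy, unless something else is named; a barrier is counted from the minimum at the reactant end of the path. For this step the calculation gives a barrier of 27.7 kcal/mol in electronic energy above the minimum at the reactant end of the path at ωB97M-V/def2-TZVP//B3LYP-D3(BJ)/def2-SVP in the gas phase.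

Now we hold the geometries still and swap only the method for the energy. Keeping the structures of the saddle point and of the minima on both sides as B3LYP-D3(BJ)/def2-SVP gave them, the barrier in electronic energy above the minimum at the reactant end of the path in the gas phase is 25.0 kcal/mol at B3LYP-D3(BJ)/def2-SVP, 22.4 kcal/mol at B3LYP-D3(BJ)/def2-TZVP, 28.6 kcal/mol at M06-2X/6-31G(d), 28.9 kcal/mol at ωB97X-D/6-311+G(d,p) and 27.7 kcal/mol at ωB97M-V/def2-TZVP.

Each of these numbers can also be read against the one from the method that produced the structures. Staying with the same functional, going from B3LYP-D3(BJ)/def2-SVP to B3LYP-D3(BJ)/def2-TZVP//B3LYP-D3(BJ)/def2-SVP, in electronic energy in the gas phase, lowers the barrier, counted from the minimum at the reactant end of the path, by 2.6 kcal/mol. Next, going from B3LYP-D3(BJ)/def2-SVP to M06-2X/6-31G(d)//B3LYP-D3(BJ)/def2-SVP, in electronic energy in the gas phase, raises the barrier, counted from the minimum at the reactant end of the path, by 3.6 kcal/mol. And for the remaining comparison, going from B3LYP-D3(BJ)/def2-SVP to ωB97X-D/6-311+G(d,p)//B3LYP-D3(BJ)/def2-SVP, in electronic energy in the gas phase, raises the barrier, counted from the minimum at the reactant end of the path, by 3.9 kcal/mol.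

That leaves our third question, the place where the step ends. The path closes on a reaction energy in electronic energy between the minima at the two ends of the path at B3LYP-D3(BJ)/def2-SVP in the gas phase that comes to 4.7 kcal/mol. The same two minima carry a reaction energy in electronic energy between the minima at the two ends of the path at ωB97M-V/def2-TZVP//B3LYP-D3(BJ)/def2-SVP in the gas phase that comes to 2.8 kcal/mol.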